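`CO[C:7]([CH:4]=[CH2:3])=[CH2:1].C[C:6]#[C:5]C#N>>CO[C:7]1=[CH:4][CH2:3][C:5](C#N)=[C:6](C)[CH2:1]1`

`CC[C:7]([CH:4]=[CH2:3])=[CH2:1].C[C:6]#[C:5]C#N>>CC[C:7]1=[CH:4][CH2:3][C:5](C#N)=[C:6](C)[CH2:1]1`

As drawn, from left to right, either reaction is a Diels-Alder reaction with an alkyne as the dienophile.

The methoxy member and the ethyl member share one alkyne, in which the triple bond C5-C6 carries a cyano group on C5 and a methyl group on C6. They also share a four-carbon diene chain: C1 and C7 are joined by a double bond, C7 and C4 by a single bond, and C4 and C3 by a double bond, with C1 and C3 as the methylene ends. In both members two bonds form, C3-C5 and C1-C6, and no bond breaks. C4-C7 rises to a double bond, C3-C4 drops to a single bond, C7-C1 drops to a single bond, and C5-C6 drops from triple to double.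

The one group that is changed sits on C7, an inner carbon of the diene. The methoxy member has a methoxy group there, bound through oxygen; the ethyl member has an ethyl group, bound through its methylene carbon. C7 forms no new bond itself, and it stands next to C1, which does.

Each product is a six-membered ring of C1, C7, C4, C3, C5 and C6, with double bonds at C4-C7 and C5-C6. The cyano group remains on C5, the methyl group on C6, and the methoxy or ethyl group on C7.

A barrier means, for both members, the height above the separated molecules; a gap is called only where it is larger than 1.0 kcal/mol; no structure is optimised anew for either level: the geometries are those of B3LYP-D3(BJ)/def2-SVP; all barriers here are electronic energies in the gas phase.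

At B3LYP-D3(BJ)/def2-SVP the calculation gives 17.9 kcal/mol for the methoxy member and 16.5 kcal/mol for the ethyl member; between the two lies a gap of 1.4 kcal/mol, the ethyl member being the lower.

The barriers at B3LYP-D3(BJ)/def2-TZVP are 20.2 kcal/mol for the methoxy member and 18.8 kcal/mol for the ethyl member, a gap of 1.4 kcal/mol with the ethyl member as the lower.

Set against B3LYP-D3(BJ)/def2-SVP, B3LYP-D3(BJ)/def2-TZVP moves the methoxy member's barrier by +2.3 kcal/mol and the ethyl member's by +2.3 kcal/mol: taken as the ethyl member's barrier less the methoxy member's, the gap is -1.4 kcal/mol before the change and after, the same to the tenth.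

Across 215 counted pairs of 239 reactions in this class, 2.5 kcal/mol is the median size of a barrier's move and 0.2 kcal/mol that of a gap's; eight of ten gaps move by 0.5 kcal/mol or less; where the gap is called at B3LYP-D3(BJ)/def2-SVP, in 138 pairs, the order holds at B3LYP-D3(BJ)/def2-TZVP in 124, turns in none and is too close to call in 14; this pair is among those counted.

When a further pair of the class is taken up, the gap at B3LYP-D3(BJ)/def2-SVP carries over to B3LYP-D3(BJ)/def2-TZVP as it is, within 0.5 kcal/mol in eight cases of ten; a single barrier is another matter: its median move, 2.5 kcal/mol, is at least twice the gap's, 0.2 kcal/mol; the 0.5 kcal/mol comes from the spread of the gaps' moves and says nothing of the error of either level.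

This pair's own move of the gap, 0.0 kcal/mol, lies within the 0.5 kcal/mol that covers eight cases of ten; the order of the two holds, with the ethyl member the lower at B3LYP-D3(BJ)/def2-SVP as at B3LYP-D3(BJ)/def2-TZVP.

How often such an estimate holds was counted on some computed cases of the class; for further cases it may hold less often.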